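`Br/[CH:4]=[CH:9]/[CH:1]=[CH2:2].Fc1cc(F)cc(C[CH:3]=[O:6])c1`

Six atoms make up the ring of reacting atoms at the saddle point: C1, C2, C3, O6, C4 and C9. The shape there is endo. Note to self: read the drawing through before touching any energy.

The step as drawn: `Br/[CH:4]=[CH:9]/[CH:1]=[CH2:2].Fc1cc(F)cc(C[CH:3]=[O:6])c1>>Fc1cc(F)cc(C[C@H:3]2[CH2:2][CH:1]=[CH:9][C@@H:4](Br)[O:6]2)c1`. The step drawn here, read from left to right, is a hetero-Diels-Alder reaction of a diene with a heterodienophile.

On the left stand two molecules. `[CH2:2]=[CH:1]/[CH:9]=[CH:4]/Br` is a chain of four carbons with bromine on the end carbon C4; its double bonds are C9-C4 and C2-C1, and C1-C9 joins them. `[O:6]=[CH:3]Cc1cc(F)cc(F)c1` is an aldehyde, with C3 doubly bonded to O6, and C3 is attached through a methylene carbon to a benzene ring carrying two fluorines. Two bonds form: C2-C3 and C4-O6. C3-O6 drops to a single bond. C2-C1 drops to a single bond, and so does C9-C4. C1-C9 rises to a double bond. The product is a six-membered ring of O6, C3, C2, C1, C9 and C4, with bromine still on C4 and the fluorinated benzyl arm on C3.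

The saddle point and the minima on both sides were optimised at B3LYP-D3(BJ)/def2-SVP. Every other level here is a single point on those geometries. Open questions: how high is the barrier at the geometry's own level? What does each of the other levels give for this saddle point? What do they give for the reaction energy? And how far does each single point land from the geometry's own number?

Now for energies: what follows is electronic energy at B3LYP-D3(BJ)/def2-SVP in the gas phase, with each barrier counted from the separated molecules, wherever nothing else is named. The saddle point has a barrier that comes to 15.8 kcal/mol above the separated molecules, in electronic energy at B3LYP-D3(BJ)/def2-SVP in the gas phase. Single points next, one name at a time: the two that share a basis set, then the two that share the other one. The opening single point returns a barrier that comes to 27.8 kcal/mol above the separated molecules, in electronic energy at B3LYP/6-31G(d)//B3LYP-D3(BJ)/def2-SVP in the gas phase. From the second comes a barrier that comes to 18.7 kcal/mol above the separated molecules, in electronic energy at M06-2X/6-31G(d)//B3LYP-D3(BJ)/def2-SVP in the gas phase. The third yields a barrier that comes to 22.1 kcal/mol above the separated molecules, in electronic energy at ωB97M-V/def2-TZVP//B3LYP-D3(BJ)/def2-SVP in the gas phase. The fourth brings a barrier that comes to 23.0 kcal/mol above the separated molecules, in electronic energy at ωB97X-D/def2-TZVP//B3LYP-D3(BJ)/def2-SVP in the gas phase.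

Now the two sides of the step as relaxed molecules. The calculation arrives at a -33.3 kcal/mol reaction energy between the separate, relaxed molecules of the two sides, in electronic energy at B3LYP-D3(BJ)/def2-SVP in the gas phase. The opening single point has a -25.5 kcal/mol reaction energy between the separate, relaxed molecules of the two sides, in electronic energy at B3LYP/6-31G(d)//B3LYP-D3(BJ)/def2-SVP in the gas phase. The second assigns a -38.9 kcal/mol reaction energy between the separate, relaxed molecules of the two sides, in electronic energy at M06-2X/6-31G(d)//B3LYP-D3(BJ)/def2-SVP in the gas phase. The third yields a -32.5 kcal/mol reaction energy between the separate, relaxed molecules of the two sides, in electronic energy at ωB97M-V/def2-TZVP//B3LYP-D3(BJ)/def2-SVP in the gas phase. The fourth brings a -31.2 kcal/mol reaction energy between the separate, relaxed molecules of the two sides, in electronic energy at ωB97X-D/def2-TZVP//B3LYP-D3(BJ)/def2-SVP in the gas phase.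

Last come the shifts of the barrier against the geometry's own level, in the same order. For the opening single point, going from B3LYP-D3(BJ)/def2-SVP to B3LYP/6-31G(d)//B3LYP-D3(BJ)/def2-SVP, in electronic energy in the gas phase, raises the barrier, counted from the separated molecules, by 12.0 kcal/mol. For the second, going from B3LYP-D3(BJ)/def2-SVP to M06-2X/6-31G(d)//B3LYP-D3(BJ)/def2-SVP, in electronic energy in the gas phase, raises the barrier, counted from the separated molecules, by 2.9 kcal/mol. For the third, going from B3LYP-D3(BJ)/def2-SVP to ωB97M-V/def2-TZVP//B3LYP-D3(BJ)/def2-SVP, in electronic energy in the gas phase, raises the barrier, counted from the separated molecules, by 6.3 kcal/mol. And for the fourth, going from B3LYP-D3(BJ)/def2-SVP to ωB97X-D/def2-TZVP//B3LYP-D3(BJ)/def2-SVP, in electronic energy in the gas phase, raises the barrier, counted from the separated molecules, by 7.2 kcal/mol.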